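`C[C:6](=[O:7])[O:5][CH2:3][CH2:8]C1CCC1`

Start with what sits where on the drawing. C3 is a methylene that carries the ester oxygen O5. Its neighbour C8 carries a cyclobutyl ring and the hydrogen H8. O5 is bonded to C6, and C6 also holds the carbonyl oxygen O7 and a methyl group. Here is the step as drawn: `C[C:6](=[O:7])[O:5][CH2:3][CH2:8]C1CCC1>>C[C:6]([OH:7])=[O:5].C1CC([CH:8]=[CH2:3])C1`. As drawn, from left to right, this step is an ester pyrolysis (syn elimination of an acid from a carboxylic or carbonic ester).

So what has to happen? You can read it straight off the two sides: H8-O7 forms, while H8-C8 and C3-O5 break. C8-C3 rises to a double bond, O5-C6 rises to a double bond and C6-O7 drops to a single bond. The reacting atoms C3, O5, C6, O7, H8 and C8 form a ring of six atoms at the transition state.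

What would you expect from the structures alone, with no computer at hand? The forecaster reasoned that C3 had no further alkyl group to stabilise a developing positive charge. The forecaster judged the cyclobutyl group on C8 to be no strong activator, and it expected a barrier typical of an unactivated primary acetate. The forecaster argued that heterolytic polarisation of C3-O5 should develop ahead of the hydrogen transfer, so H8-C8 should change later. The forecaster reasoned that a strongly endothermic step should shift the transition state toward the product side, so it should be late. The forecaster pictured a single transition state with no intermediate, so the path should run in one stage.

Now let us follow the atoms along the path. The level is B3LYP-D3(BJ)/def2-SVP in the gas phase and the energies are given in electronic energy, unless something else is named; a barrier is counted from the minimum at the reactant end of the path. By bond order is meant the Wiberg bond order in the IAO basis. Keep your eye on H8 and on O5: 3% into the stretch of the path in which the bonds change, the electronic energy at B3LYP-D3(BJ)/def2-SVP in the gas phase stands at 21.2 kcal/mol above the minimum at the reactant end of the path; H8-O7 is 1.84 Å long (bond order 0.04), H8-C8 is 1.09 Å long (0.88), C3-O5 is 1.57 Å long (0.86). Where do H8 and C3 stand further on? 49% into that stretch the energy stands at 46.3 kcal/mol; H8-O7 is 1.47 Å long (bond order 0.20), H8-C8 is 1.17 Å long (0.64), C3-O5 is 1.94 Å long (0.55). Note that the point at 49% of that stretch is not the path's end: its energy stands 35.0 kcal/mol above the minimum at the product end of the path. The whole step comes with an 11.3 kcal/mol reaction energy in electronic energy between the minima at the two ends of the path at B3LYP-D3(BJ)/def2-SVP in the gas phase.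

Where does the transition state lie? The transition state comes at 58% of the stretch of the path in which the bonds change. The blind forecast that the transition state would be late does not hold: the three forming and breaking bonds have made 52% of their change in bond order at the transition state, on average: by that measure (under 40% early, over 60% late) it is central; where it lies on the way, in per cent of the stretch, is another measure.

Do C3-O5 and H8-C8 change together or one after the other? C3-O5 and H8-C8 are about equally far along at the transition state. On the sequence of these two bonds: the blind forecast that C3-O5 would change before H8-C8 along the path has the numbers leaning in its favour: the bond orders on the way to the transition state put C3-O5 ahead, though the lead is not large enough on every measure for a firm call. As for the course of the path, the forecast that the path would run in one stage holds: the path runs in one stage.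

How high is the barrier? The calculation gives a barrier in electronic energy above the minimum at the reactant end of the path at ωB97M-V/def2-TZVP//B3LYP-D3(BJ)/def2-SVP in the gas phase that comes to 52.7 kcal/mol. Beside it stands a barrier in electronic energy above the minimum at the reactant end of the path at B3LYP-D3(BJ)/def2-SVP in the gas phase that comes to 48.6 kcal/mol. The blind forecast of 45.0 kcal/mol for the barrier in electronic energy above the minimum at the reactant end of the path at B3LYP-D3(BJ)/def2-SVP in the gas phase was 3.6 kcal/mol too low.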